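The question asks which bonds change in `O=[CH:8][NH:7][C:4](=O)[OH:2]>>O=[CH:8][OH:2].O=[C:4]=[NH:7]`, and how the barrier of this step stands among those of its class.

As drawn, C8 is a formyl carbon: it bears one hydrogen and a doubly bonded oxygen, and its third neighbour is N7. C4 is the carbon of a carbamic acid group: it bears a doubly bonded oxygen and the hydroxyl oxygen O2, and its third neighbour is also N7. N7 bears one hydrogen and stands between the two carbonyl carbons. The reactant is therefore a carbamic acid with a formyl group on its nitrogen; it is an open chain with no ring and no formal charge.

A class means here the same pattern of bonds that form, break or change their order, between the same elements; its members are steps of two public data sets, computed anew.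

One bond forms in this step: C8-O2 joins the hydroxyl oxygen to the formyl carbon. Two bonds break: N7-C8, which parts the formyl carbon from the nitrogen, and C4-O2, which takes the hydroxyl oxygen off the carbamic acid carbon. N7-C4 rises to a double bond. At the saddle point the reacting atoms C8, N7, C4 and O2 form a ring of four atoms. No hydrogen changes its atom: the hydrogen on O2 travels with O2, and those on N7 and C8 stay where they are drawn. The doubly bonded oxygens on C8 and C4 also stay in place.

The new bonds give two molecules. One is formic acid, `O=[CH:8][OH:2]`, where C8 now bears the hydroxyl oxygen O2. The other is isocyanic acid, `O=[C:4]=[NH:7]`, where C4 now bears two double bonds, one to N7 and one to its oxygen.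

Counted from the minimum at the reactant end of the path: electronic energies, gas phase, geometries from B3LYP-D3(BJ)/def2-SVP throughout.

From B3LYP/def2-SVP to B3LYP-D3(BJ)/def2-SVP this step's barrier goes from 61.8 kcal/mol to 61.6 kcal/mol: by -0.2 kcal/mol.

For that change the class's median is -0.3 kcal/mol over 143 steps computed alike; eight of ten lie between -1.0 kcal/mol and +0.3 kcal/mol; this step lies inside that span.

A small median move, -0.3 kcal/mol: what counts on a next step of this class computed alike is the allowance, 0.7 kcal/mol around the barrier at B3LYP/def2-SVP with the median added: it held in eight of ten or more of these steps.

For this step too the sum came within the allowance: 61.5 kcal/mol, 0.1 kcal/mol from its barrier at B3LYP-D3(BJ)/def2-SVP; without the median added the miss is 0.2 kcal/mol; this step is itself among the 143 steps counted.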